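How far along its path does the saddle point of this step lie, and does this step go with others of its kind?

Begin with the bonds that have to be made and broken in `[BH3-:5][NH3+:1].C[C:4](C)=[N:6]c1ccncc1>>[BH2:5][NH2:1].C[CH:4](C)[NH:6]c1ccncc1`: H1-N6 and H5-C4 form, H1-N1 and B5-H5 break. The step drawn here, read from left to right, is a transfer of two hydrogens from an amine borane to an imine.

Now let us go through what stands on each side, one molecule at a time. The amine borane `[BH3-:5][NH3+:1]` has two heavy atoms, boron B5 and nitrogen N1, joined by one bond. Each of the two carries three hydrogens and nothing else, and the drawing puts a negative formal charge on B5 and a positive formal charge on N1. Two of those hydrogens are named here after the atoms they start on: H5 stands on B5 and H1 stands on N1.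

The imine `C[C:4](C)=[N:6]c1ccncc1` has its double bond between C4 and N6. C4 bears two methyl groups, and N6 bears a pyridine ring. That ring has six atoms, one of them a nitrogen, and its link to the imine stands on the carbon opposite that ring nitrogen. As drawn, C4 and N6 carry no hydrogen in the imine.

Next, trace the two named hydrogens. H5 leaves B5 and ends on C4, and H1 leaves N1 and ends on N6, all in the same step. C4-N6 drops to a single bond. On the right of the arrow, `C[CH:4](C)[NH:6]c1ccncc1` is an amine: C4 bears its two methyl groups and the former H5, an isopropyl group on N6, and N6 bears the former H1 and the pyridine ring. The other product, `[BH2:5][NH2:1]`, keeps B5 and N1 bonded to each other, with two hydrogens left on each and the formal charges gone from the drawing. So the four bonds named at the start are the ones to watch along the path from one end to the other.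

A bond's progress is the share made of its change in Wiberg bond order from end to end of the path; the energies, electronic, in the gas phase, at B3LYP-D3(BJ)/def2-SVP, count from the complex of the two partners. This step's barrier is 19.7 kcal/mol and its reaction energy -23.3 kcal/mol. At the saddle point H1-N6 measures 1.36 Å (bond order 0.39), H5-C4 measures 1.51 Å (bond order 0.33), H1-N1 measures 1.23 Å (bond order 0.52) and B5-H5 measures 1.34 Å (bond order 0.59). There the four forming and breaking bonds have come 37% of their way on the mean; in its class, 82 steps computed alike, the median is 38% and eight of ten lie between 35% and 40%: this step lies inside that span. These steps split at their median reaction energy, -20.6 kcal/mol: the more downhill half has its saddle points at a median of 38%, the other half at 38%: within a point of each other: in this class the two halves do not part; this step is of the more downhill half. Three classes computed alike, in the order of their median reaction energies, each with that median and with the median of how far the bonds have come at its saddle points: 37 steps of the kind a 1,3-dipolar cycloaddition of a nitrile ylide to a nitrile: -58.2 kcal/mol, 23%; this step's own class, 82 steps: -20.6 kcal/mol, 38%; 189 steps of the kind a loss of dihydrogen from a five-membered ring (a 1,4-elimination across the ring): +10.5 kcal/mol, 47%. In this step's class the bonds have come within 3 points of the class's median in eight of ten or more of the steps: so much to allow for on a next step of the class.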